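Bonds to make in `COC(=O)C[N+:5](=[CH2:8])[O-:4].NC(=O)[CH:9]=[CH2:7]>>COC(=O)C[N:5]1[CH2:8][C@@H:9](C(N)=O)[CH2:7][O:4]1`: C8-C9 and O4-C7. As drawn, from left to right, this step is a 1,3-dipolar cycloaddition of a nitrone to an alkene. The nitrone, `[CH2:8]=[N+:5]([O-:4])CC(=O)OC`, has N5 double-bonded to the methylene carbon C8 and single-bonded to O4, with a formal plus charge on N5 and a formal minus charge on O4. The third substituent on N5 is a methylene carrying a methyl ester. The alkene partner is acrylamide, `[CH2:7]=[CH:9]C(N)=O`: C9 bears the carbamoyl group and one hydrogen, and C7 is the terminal methylene. To break outright: nothing, but C8-N5 drops to a single bond, and C9-C7 drops to a single bond. The formal charges on N5 and O4 are gone in the product, `COC(=O)C[N:5]1[CH2:8][C@@H:9](C(N)=O)[CH2:7][O:4]1`, a five-membered ring of N5, C8, C9, C7 and O4, with C9 now a stereocentre bearing the carbamoyl group, drawn as one enantiomer. In the computed transition state the reacting atoms form a ring of five atoms, exo with carbamoyl as the reference group, s-trans at that group's carbonyl. All barriers rest on electronic energies from B3LYP-D3(BJ)/def2-SVP; a solvent model enters by single points alone, on the geometries optimised in the gas phase; the zero of every barrier is the separated molecules. The barrier of this step is 3.2 kcal/mol in the gas phase, 5.4 kcal/mol in a conductor-like polarizable continuum model of toluene: the change of medium shifts the barrier by +2.2 kcal/mol. Taking the 489 counted steps of the class together, the barrier shifts by a median of +1.6 kcal/mol, in eight of ten steps by +0.9 kcal/mol to +2.4 kcal/mol; this step belongs to those counted and lies within that span. As for a further step of this class, add 1.6 kcal/mol to its barrier in the gas phase to estimate the one in the conductor-like model of toluene; the margin that goes with the estimate is 0.8 kcal/mol, the farthest that the span runs from its median; the margin tells how well the one medium's barrier can stand in for the other's, nothing on the continuum model's accuracy. Worked through for this step, 3.2 kcal/mol plus 1.6 kcal/mol equals 4.8 kcal/mol; computed in the conductor-like model of toluene, the barrier is 5.4 kcal/mol; the two lie 0.6 kcal/mol apart, inside the margin; had nothing been added, 2.2 kcal/mol would lie between the two.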